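Start with the atoms that react and what sits on them. In `CC(C)(C)[C:1]#[N+:8][N-:5]C` a tert-butyl group sits on C1, and C1 is bound to N8 by a triple bond as drawn. N8 carries the formal positive charge and stands between C1 and N5. N5 carries the formal negative charge and bears a methyl group. The chain C1, N8, N5 is three atoms long, with a group on each of its two ends. In `FC(F)(F)[C:7]#[N:9]` a trifluoromethyl group sits on C7, and C7 is bound to N9 by a triple bond as drawn. N9 bears no group at all.

Put side by side, the two molecules react as `CC(C)(C)[C:1]#[N+:8][N-:5]C.FC(F)(F)[C:7]#[N:9]>>CC(C)(C)[c:1]1[n:8][n:5](C)[c:7](C(F)(F)F)[n:9]1`. As drawn, from left to right, this step is a 1,3-dipolar cycloaddition of a nitrile imine to a cyano group.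

Reading the labels across the arrow, two new bonds form: C1-N9 and N5-C7. The drawn product holds a five-membered ring. Going round it, the ring atoms are C1, N8, N5, C7 and N9. The tert-butyl group stays on C1, the methyl group on N5 and the trifluoromethyl group on C7, while N8 and N9 carry no group.

The drawing leaves the path itself open, and energies and bond orders now have to speak. Here the level is B3LYP-D3(BJ)/def2-SVP in the gas phase, energies are told in electronic energy and a barrier is measured from the complex of the two partners, save where something else is named. By bond order is meant the Wiberg bond order in the IAO basis.

The two pairs of atoms to watch are C1 and N9, and N5 and C7. How far apart do they stand on the way up to the transition state? 25% into the stretch of the path in which the bonds change, the electronic energy at B3LYP-D3(BJ)/def2-SVP in the gas phase stands at 3.4 kcal/mol above the complex of the two partners; C1-N9 is 2.44 Å long (bond order 0.14), N5-C7 is 2.19 Å long (0.23).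

Where, then, does the transition state lie on the path? 28% of the stretch of the path in which the bonds change lies before the transition state.

How much of the change in bond order have C1-N9 and N5-C7 made at that point? At the transition state the two forming bonds stand, on average, at 15% of their change in bond order; under 40% counts as early and over 60% as late, so it is early; the per cent of the stretch measures something else, the place on the way.

How high does the energy stand at the transition state? The calculation finds a barrier that comes to 3.4 kcal/mol in electronic energy above the complex of the two partners at B3LYP-D3(BJ)/def2-SVP in the gas phase. Beside it stands a barrier that comes to 4.2 kcal/mol in electronic energy above the complex of the two partners at ωB97M-V/def2-TZVP//B3LYP-D3(BJ)/def2-SVP in the gas phase. The path has a single stage.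

What do C1-N9 and N5-C7 look like past the transition state? 75% into the stretch of the path in which the bonds change, the electronic energy at B3LYP-D3(BJ)/def2-SVP in the gas phase stands at 29.1 kcal/mol below the complex of the two partners; C1-N9 is 1.83 Å long (bond order 0.83), N5-C7 is 1.57 Å long (0.95).

At 75% of that stretch the path is not yet at its end: the energy there lies 56.4 kcal/mol above the minimum at the product end of the path. The step as a whole comes with a -85.5 kcal/mol reaction energy in electronic energy between the minima at the two ends of the path at B3LYP-D3(BJ)/def2-SVP in the gas phase.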